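`[Pd+:2]<-1(<-[P:3](C)(C)CCC[P:4]1(C)C)[C@@H:6](C(OC)=O)[CH2:5]c1cc(cc(Cl)c1/N=C/N(C)C)NCc1ccc(N(C)C)cc1`

Begin with what stays put on both sides of this step: P3 and P4 on Pd2, two methyl groups on each of them, the methyl ester on C6, and the aryl ring on C5. That ring carries a formamidine nitrogen on the carbon beside the one that holds C5, with the chlorine on the far flank of that nitrogen, and a secondary amine on the next substituted carbon round the ring. The amine leads through a methylene group to a benzene ring that ends in a dimethylamino group. Here is the step: `[Pd+:2]<-1(<-[P:3](C)(C)CCC[P:4]1(C)C)[C@@H:6](C(OC)=O)[CH2:5]c1cc(cc(Cl)c1/N=C/N(C)C)NCc1ccc(N(C)C)cc1>>[PdH+:2]<-1<-2(<-[P:3](CCC[P:4]1(C)C)(C)C)<-[CH:6](C(OC)=O)=[CH:5]2c1c(c(Cl)cc(NCc2ccc(N(C)C)cc2)c1)/N=C/N(C)C`. The neural network potential OrbMol v2 supplied energies and coordinates. How do you read the drawing? An arrow in the drawing marks a ligand atom that lends electrons to the metal, and arrows from neighbouring carbons stand for one side-on hold. The step is the loss of a beta hydrogen from a cationic palladium alkyl to the metal. What sits on the metal? In the starting complex Pd2 holds bis(dimethylphosphino)propane. Its propane chain joins P3 to P4 and completes a ring with Pd2. At the start the drawing bonds C6 alone to Pd2 and gives C5 the hydrogen H5. Which atoms move? By the drawing, Pd2-H5 forms, and C5-H5 breaks; C5 joins Pd2 as part of the bound alkene. Where does H5 sit before it moves? The drawing omits it, but at the start H5 and C5 are already held by Pd2, an agostic contact. Which atoms face each other across the metal? On Pd2, C6 lies opposite P4 at the start and the former H5 opposite P3 at the end, and no rearranged form was computed. How do the substituents lie on the alkene? At the end the two groups on the bound alkene stand on opposite sides of the double bond.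

Now take the shape point by point, beginning with the hydrogen in transit. C5-H5 runs from 1.24 Å at the start to 1.69 Å in the transition state, and Pd2-H5 goes from 1.58 Å at the saddle point to 1.57 Å at the end. What does the angle at H5 do? The angle C5-H5-Pd2 moves from 89° at the saddle point to 70° at the end. Turn to the carbons on the metal. At the start Pd2-C5 is 2.28 Å, at the saddle point 2.29 Å. Pd2-C6 stands at 2.17 Å at the saddle, against 2.07 Å at the start and 2.29 Å at the end. What happens between those carbons? C6-C5 runs from 1.48 Å at the start to 1.41 Å in the transition structure and to 1.37 Å at the end. And the phosphorus atoms? Pd2-P3 passes from 2.26 Å at the start to 2.33 Å in the transition state and to 2.36 Å at the end. At the start Pd2-P4 is 2.32 Å, at the transition state 2.27 Å, at the end 2.23 Å.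

Now the energies. OrbMol v2 aims to copy ωB97M-V/def2-TZVPD, and a small network trained at that level on like steps corrected the electronic energies. What of the charge? The system is a singly charged cation, treated without a counterion. Barriers start from the first minimum, as gas-phase electronic energy. Where does the path lead? It passes through a saddle point 2.2 kcal/mol above the start. One starting conformer lies behind the barrier. What about the two ends? End minus start is -0.6 kcal/mol, too little to call one the lower. How much weight can you give these numbers? One barrier of the step, forward or back, lies near the method's error. And what is missing from them? Electronic energies include no zero-point energy, while a hydrogen moves in this step.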